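`Fc1ccccc1[C:1]([CH:6]=[C:3]=[O:8])=[O:9].C[C:10]#[CH:4]>>C[c:10]1[c:3](=[O:8])[cH:6][c:1](-c2ccccc2F)[o:9][cH:4]1`

`c1cc([C:1]([CH:6]=[C:3]=[O:8])=[O:9])ccn1.C[C:10]#[CH:4]>>C[c:10]1[c:3](=[O:8])[cH:6][c:1](-c2ccncc2)[o:9][cH:4]1`

The two reactions shown share their class: either one, taken from left to right as drawn, is a [4+2] cycloaddition of an alpha-oxoketene with an alkyne to a 4H-pyran-4-one.

The 2-fluorophenyl member and the 4-pyridyl member share their alkyne on the left-hand side: propyne, whose triple bond joins C4, which carries hydrogen, to C10, which carries the methyl group. They also share the chain of the other molecule on that side, where C1 carries the carbonyl oxygen O9 and is joined to C6, and C6 is doubly bonded to C3, the ketene carbon that holds O8. The right-hand side of each reaction is one molecule, a six-membered ring of O9, C1, C6, C3, C10 and C4, with O8 outside the ring on C3. Two bonds form, the same in both members: O9-C4 and C3-C10. No bond breaks. O9-C1 drops to a single bond, C6-C3 drops to a single bond, and C4-C10 drops to a double bond. C1-C6 rises to a double bond. The one changed group is the ring on C1. In the 2-fluorophenyl member it is a benzene ring with fluorine on the carbon next to the point of attachment; in the 4-pyridyl member it is a pyridine ring with nitrogen across from the point of attachment. On both sides of each reaction this group stands directly on C1, an atom whose bonds change, and C1 lies between the group and O9, one end of the new bond O9-C4.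

Lower means further towards the negative; at 1.0 kcal/mol or less apart, two reaction energies are too close to call; the same structures, optimised at B3LYP-D3(BJ)/def2-SVP, are used for both kinds of energy, and the harmonic frequencies come from that level; one definition serves both members: right-hand side less left-hand side, taken between the separate, relaxed molecules of the two sides; the level B3LYP-D3(BJ)/def2-SVP and the gas phase are common to the four reaction energies; free energy is meant at 298.15 K, with each molecule as an ideal gas at 1 atm; a product that is one molecule has less free motion than the two reactants had, and only the free energy counts that loss of entropy.

In electronic energy, -61.6 kcal/mol is computed as the reaction energy of the 2-fluorophenyl member, -63.1 kcal/mol as that of the 4-pyridyl member; the 4-pyridyl member's reaction energy is the lower of the two, by 1.5 kcal/mol.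

In free energy the reaction energy of the 2-fluorophenyl member is -43.2 kcal/mol and that of the 4-pyridyl member -44.6 kcal/mol; the difference comes to 1.4 kcal/mol, and the lower value belongs to the 4-pyridyl member.

The difference, the 4-pyridyl member's reaction energy less the 2-fluorophenyl member's, is itself a reaction energy: that of a formal exchange, the 4-pyridyl member's reaction run forwards and the 2-fluorophenyl member's run backwards.

On going from electronic energy to free energy the reaction energy of the 2-fluorophenyl member shifts by +18.4 kcal/mol, the one of the 4-pyridyl member by +18.5 kcal/mol; the difference reads -1.5 kcal/mol in electronic energy and -1.4 kcal/mol in free energy and so changes by 0.1 kcal/mol.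

In this class, where 333 pairs of 229 reactions are counted, a pair's difference changes by a median of 0.5 kcal/mol, against 18.8 kcal/mol for a reaction energy alone, both as sizes; in eight pairs out of ten the change is 1.1 kcal/mol or less; 217 pairs can be ranked in electronic energy, and in free energy the ranking is unchanged in 201, reversed in none and lost, as too close, in 16; this pair is part of that count.

If a further pair from the class is to be judged, take the difference as it stands in electronic energy and use that value in free energy: eight pairs out of ten stay within 1.1 kcal/mol; the ranking is kept in 201 of 217 ranked pairs; the 0.5 kcal/mol of a difference compares with 18.8 kcal/mol for a reaction energy on its own: at least double; whether the harmonic treatment is right in itself, these counts do not say.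

This pair: a change of 0.1 kcal/mol in the difference, within the 1.1 kcal/mol that covers eight pairs in ten; and the 4-pyridyl member keeps the lower reaction energy from electronic energy to free energy.

How often such an estimate holds was counted on some computed cases of the class; for further cases it may hold less often.

The electronic reaction energies are better taken from ωB97M-V/def2-TZVP, which on the same geometries gives -54.8 kcal/mol for the 2-fluorophenyl member and -56.1 kcal/mol for the 4-pyridyl member.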